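Read off the drawn structures, the diene `[CH2:7]=[CH:9]/[CH:4]=[CH:8]/Cl` carries a chlorine atom on its terminal carbon C8, while the other terminus, C7, is a plain methylene end. The partner `[CH2:5]=[CH:3]C=O` bears an aldehyde group on C3 and nothing but hydrogen on C5. In the product `O=C[C@@H:3]1[CH2:7][CH:9]=[CH:4][C@H:8](Cl)[CH2:5]1` a six-membered ring has closed. C7-C3 forms and C8-C5 forms, C9-C4 rises to a double bond, and C7-C9, C4-C8 and C3-C5 each drop to a single bond. The pairing puts the chlorine-bearing carbon next to the unsubstituted C5. At the transition state the reacting atoms form a ring of six atoms, in the endo arrangement, with the aldehyde carbonyl group s-cis to the reacting C3-C5 double bond.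

The forecaster reasoned that the aldehyde group makes its alkene electron-poor and that this drives the step. It reasoned that the chlorine atom would neither strongly help the diene nor block it. The forecaster judged this pairing of termini to be the less polarised one, so it expected a barrier somewhat above that of an unsubstituted diene. For the energy of reaction the forecaster argued that the trade of pi bonds for sigma bonds should release much energy. It expected the ring substituents and the lost conjugation of the aldehyde group to take a little of that release away.

A convention is needed at this point: barriers are counted from the separated molecules; unless something else is named they are given in electronic energy, in the gas phase, at ωB97M-V/def2-TZVP//B3LYP-D3(BJ)/def2-SVP. For the saddle point the calculation finds a 17.5 kcal/mol barrier in electronic energy above the separated molecules at ωB97M-V/def2-TZVP//B3LYP-D3(BJ)/def2-SVP in the gas phase. On the height of the climb, the blind forecast of 19.0 kcal/mol for the barrier in electronic energy above the separated molecules at ωB97M-V/def2-TZVP//B3LYP-D3(BJ)/def2-SVP in the gas phase was 1.5 kcal/mol too high, which counts as a hit. The balance between the two sides comes out as a reaction energy of -46.0 kcal/mol in electronic energy between the separate, relaxed molecules of the two sides at ωB97M-V/def2-TZVP//B3LYP-D3(BJ)/def2-SVP in the gas phase. The blind forecast of -37.0 kcal/mol for the reaction energy in electronic energy between the separate, relaxed molecules of the two sides at ωB97M-V/def2-TZVP//B3LYP-D3(BJ)/def2-SVP in the gas phase was 9.0 kcal/mol too high.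

The same saddle point can be quoted in other kinds of energy. With the vibrational ground level included, going from electronic energy to electronic energy with zero-point energy at B3LYP-D3(BJ)/def2-SVP in the gas phase raises the barrier, counted from the separated molecules, by 2.2 kcal/mol. The next kind is the enthalpy, where the computed value is an 18.6 kcal/mol barrier in enthalpy above the separated molecules at ωB97M-V/def2-TZVP//B3LYP-D3(BJ)/def2-SVP in the gas phase. The free energy of activation is the difference in free energy between the transition state and the starting molecules, that is, the enthalpy difference less the temperature times the entropy difference. For this system, going from electronic energy to free energy (harmonic, 1 atm) at B3LYP-D3(BJ)/def2-SVP in the gas phase raises the barrier, counted from the separated molecules, by 15.2 kcal/mol. The result is a 32.7 kcal/mol barrier in free energy (harmonic, 1 atm) above the separated molecules at ωB97M-V/def2-TZVP//B3LYP-D3(BJ)/def2-SVP in the gas phase. Treating the low modes after Grimme leaves a 33.0 kcal/mol barrier in free energy (low modes after Grimme, 1 atm) above the separated molecules at ωB97M-V/def2-TZVP//B3LYP-D3(BJ)/def2-SVP in the gas phase. What remains is the standard state, and with the harmonic treatment the optimised structures yield a 30.8 kcal/mol barrier in free energy (harmonic, 1 M) above the separated molecules at ωB97M-V/def2-TZVP//B3LYP-D3(BJ)/def2-SVP in the gas phase.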